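Take nothing on trust; begin with the two partners side by side and every bond still as drawn. One partner is `C/[N+:2]([O-:1])=[CH:8]/C#N`. In it N2 bears a methyl group and a formal positive charge, O1 bears the formal negative charge, and C8 bears one hydrogen and the cyano group. The other partner is `C1[CH:6]=[CH:7]1`, a ring of three carbon atoms in which C6 and C7 share the double bond. The product is `C[N:2]1[O:1][C@H:7]2C[C@H:6]2[C@H:8]1C#N`.

What has to happen between these drawings? C8-C6 forms. O1-C7 forms. C8-N2 drops to a single bond, and C6-C7 drops to a single bond. The product therefore holds a new ring of five atoms, made of O1, N2, C8, C6 and C7, joined along one edge to the ring of three carbons that was there already. At the transition state the reacting atoms form a ring of five atoms, and its shape is exo.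

The drawings leave several things open, and a sceptic wants each of them settled by a number. Where do the atoms stand at the start of the stretch in which the bonds change, and what is the energy there? Where on that stretch does the transition state lie, and how high? Do the two new bonds change together or one after the other?

None of this can be said until the terms are fixed. For the energies, barriers are counted from the complex of the two partners; unless something else is named they are given in electronic energy, in the gas phase, at B3LYP-D3(BJ)/def2-SVP. For the bonds, the bond orders are of Wiberg's kind, in the IAO basis.

Now to the reactant end of the stretch. What must be known there is the distance between C8 and C6, the distance between O1 and C7, and the energy. In the calculation, at 2% of the stretch of the path in which the bonds change the electronic energy at B3LYP-D3(BJ)/def2-SVP in the gas phase is 3.5 kcal/mol above the complex of the two partners, with C8-C6 at 2.79 Å (bond order 0.06), O1-C7 at 2.50 Å (0.07).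

The next place to look is the top of the profile, with the same two contacts in view and the same quantities asked for. The computed path has its summit here: at 37% of that stretch the energy is 8.5 kcal/mol, with C8-C6 at 2.38 Å (bond order 0.26), O1-C7 at 2.14 Å (0.29).

How high is that as a barrier, and does the figure depend on the method used for the energy? The path's own level yields a barrier of 8.5 kcal/mol in electronic energy above the complex of the two partners at B3LYP-D3(BJ)/def2-SVP in the gas phase. A second energy on the same geometry yields a barrier of 11.1 kcal/mol in electronic energy above the complex of the two partners at ωB97M-V/def2-TZVP//B3LYP-D3(BJ)/def2-SVP in the gas phase.

One question is left, the order of the two new bonds, and two points of a path are a thin basis for a sceptic. Followed over the whole stretch, along the path O1-C7 and C8-C6 change together.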